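`Fc1c(F)c(F)c([C+]([CH:3]=[CH2:5])[CH:6]=[CH2:8])c(F)c1F>>Fc1c(F)c(F)c(C2=[CH:6][CH2:8][CH2:5][CH+:3]2)c(F)c1F`

`c1cc([C+]([CH:3]=[CH2:5])[CH:6]=[CH2:8])co1>>c1cc(C2=[CH:6][CH2:8][CH2:5][CH+:3]2)co1`

Read from left to right, both reactions drawn here are of one class: each is a 4 pi electrocyclic ring closure of a pentadienyl cation.

Same in the pentafluorophenyl member and the 3-furyl member: the carbon chain that reacts. Each starting cation has a central carbon, unlabelled in the drawing, that carries the positive charge and two vinyl arms. One arm runs from C3 to C5, the other from C6 to C8, and each is a carbon-carbon double bond with a methylene end, C5 on one arm and C8 on the other. The new bond is C5-C8, which joins the two methylene ends. C3-C5 drops to a single bond. C6-C8 drops to a single bond. No bond breaks as drawn.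

The one thing changed is the aryl group on the central carbon. In the pentafluorophenyl member it is a benzene ring with fluorine on all five free positions. In the 3-furyl member it is a furan ring, attached through a ring carbon that is not bonded to the ring oxygen. In both members this group sits on neither C5 nor C8: its central carbon is bonded to C3 and C6, and those two atoms stand between it and the new bond.

Each product holds a five-membered carbon ring. In that ring the central carbon keeps the aryl group and has a double bond to C6, C8 and C5 are methylene groups bonded to each other, and the positive charge stands on C3.

The geometries come from B3LYP-D3(BJ)/def2-SVP for both levels; the zero of both barriers is the reactant at its lowest located minimum; the barriers are told in electronic energy, in the gas phase; two barriers that lie 1.0 kcal/mol or less apart count as too close to call.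

The pentafluorophenyl member's barrier stands at 7.8 kcal/mol and the 3-furyl member's at 15.2 kcal/mol at M06-2X/def2-TZVP: the pentafluorophenyl member has the lower one, by 7.4 kcal/mol.

At ωB97M-V/def2-TZVP, the pentafluorophenyl member has a barrier of 7.0 kcal/mol and the 3-furyl member one of 14.3 kcal/mol: the two lie 7.3 kcal/mol apart, and the pentafluorophenyl member has the lower barrier.

With the change of level the pentafluorophenyl member's barrier moves by -0.8 kcal/mol and the 3-furyl member's by -0.9 kcal/mol; the gap between the two, counted as the 3-furyl member's barrier less the pentafluorophenyl member's, changes from +7.4 kcal/mol to +7.3 kcal/mol, by 0.1 kcal/mol.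

Over 44 counted pairs, made of 31 reactions of this class, barriers move by 0.9 kcal/mol in the median, gaps by 0.2 kcal/mol, each taken without its sign; in eight of ten pairs the gap moves by 0.4 kcal/mol at most; the order that is called at M06-2X/def2-TZVP, in 39 pairs, stands at ωB97M-V/def2-TZVP in 37, is turned round in none and is too close to call in 2; the count holds this pair too.

If a further pair of this class is in question, the gap at ωB97M-V/def2-TZVP is estimated as the gap at M06-2X/def2-TZVP, plus or minus 0.4 kcal/mol in eight cases of ten; against a gap's 0.2 kcal/mol, a barrier's own median move is 0.9 kcal/mol: twice as much or more; how true either level is lies outside these numbers.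

For this pair the gap's move is 0.1 kcal/mol: within the 0.4 kcal/mol of eight in ten; the pentafluorophenyl member has the lower barrier at M06-2X/def2-TZVP and at ωB97M-V/def2-TZVP alike: the order holds.

How often such an estimate holds was counted on some computed cases of the class; for further cases it may hold less often.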